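We start by drawing the step: `C[C:3]1=[CH:4][CH:1]=[CH:9]C1.FC(F)C[CH:5]=[O:6]>>C[C@:3]12C[C@H:9]([CH:1]=[CH:4]1)[C@H:5](CC(F)F)[O:6]2`. The methyl group sits on C3, at one end of the diene in the five-membered ring, and C9, at the other end, carries a hydrogen. A ring methylene joins C3 and C9. C5 is the aldehyde carbon: it bears a hydrogen, O6 and a methylene group, and that methylene leads on to a carbon with two fluorines. The step drawn here, read from left to right, is a hetero-Diels-Alder reaction of a diene with a heterodienophile. Two bonds must form, C9-C5 and C3-O6. Across the drawing, C1-C4 rises to a double bond, while C9-C1, C4-C3 and C5-O6 each drop to a single bond.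

What would we say from the structures alone? The forecaster reasoned that the strong carbonyl pi bond and a late carbon-oxygen bond should make the step sluggish. It thought the difluoroethyl group should make the aldehyde somewhat more electrophilic, and that the effect should be mild. The forecaster concluded that the barrier should be fairly high. The forecaster reasoned that trading a carbon-carbon pi bond and a carbon-oxygen pi bond for two sigma bonds in a bicyclic framework should give moderate exothermicity.

We fix the convention now: energies are given in electronic energy at ωB97M-V/def2-TZVP//B3LYP-D3(BJ)/def2-SVP in the gas phase and a barrier is counted from the separated molecules, unless something else is named. For the saddle point, the calculation gives a barrier that comes to 14.5 kcal/mol in electronic energy above the separated molecules at ωB97M-V/def2-TZVP//B3LYP-D3(BJ)/def2-SVP in the gas phase. The blind forecast of 25.0 kcal/mol for the barrier in electronic energy above the separated molecules at ωB97M-V/def2-TZVP//B3LYP-D3(BJ)/def2-SVP in the gas phase turned out 10.5 kcal/mol too high.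

Now we walk through the kinds of energy. Next on the board goes a barrier that comes to 16.8 kcal/mol in electronic energy with zero-point energy above the separated molecules at ωB97M-V/def2-TZVP//B3LYP-D3(BJ)/def2-SVP in the gas phase. Beneath it we write a barrier that comes to 15.9 kcal/mol in enthalpy above the separated molecules at ωB97M-V/def2-TZVP//B3LYP-D3(BJ)/def2-SVP in the gas phase. Then comes a barrier that comes to 30.0 kcal/mol in free energy (harmonic, 1 atm) above the separated molecules at ωB97M-V/def2-TZVP//B3LYP-D3(BJ)/def2-SVP in the gas phase. Treating the low modes differently, we reach a barrier that comes to 30.6 kcal/mol in free energy (low modes after Grimme, 1 atm) above the separated molecules at ωB97M-V/def2-TZVP//B3LYP-D3(BJ)/def2-SVP in the gas phase. The standard state of the free energy of a dissolved species is the ideal solution at unit molar concentration. With that change, we write a barrier that comes to 28.1 kcal/mol in free energy (harmonic, 1 M) above the separated molecules at ωB97M-V/def2-TZVP//B3LYP-D3(BJ)/def2-SVP in the gas phase. Its partner with the low modes treated differently is a barrier that comes to 28.7 kcal/mol in free energy (low modes after Grimme, 1 M) above the separated molecules at ωB97M-V/def2-TZVP//B3LYP-D3(BJ)/def2-SVP in the gas phase.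

Next we hold the geometries and vary the method. The barrier in electronic energy above the separated molecules in the gas phase, always with the saddle point and the minima on both sides as optimised at B3LYP-D3(BJ)/def2-SVP, comes to 11.5 kcal/mol at B3LYP-D3(BJ)/def2-SVP, 14.6 kcal/mol at B3LYP-D3(BJ)/def2-TZVP, 12.7 kcal/mol at M06-2X/6-31G(d) and 14.5 kcal/mol at ωB97M-V/def2-TZVP. With B3LYP-D3(BJ)/def2-SVP as the reference, B3LYP-D3(BJ)/def2-TZVP//B3LYP-D3(BJ)/def2-SVP gives a barrier, counted from the separated molecules, that is 3.1 kcal/mol higher, in electronic energy in the gas phase. Beside that, with B3LYP-D3(BJ)/def2-SVP as the reference, M06-2X/6-31G(d)//B3LYP-D3(BJ)/def2-SVP gives a barrier, counted from the separated molecules, that is 1.2 kcal/mol higher, in electronic energy in the gas phase.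

To begin the last set, the barrier, counted from the separated molecules, rises by 1.4 kcal/mol on the way from the gas phase into a conductor-like polarizable continuum model of acetonitrile, at B3LYP-D3(BJ)/def2-SVP, in electronic energy. Next, the barrier, counted from the separated molecules, rises by 2.4 kcal/mol on the way from the gas phase into the SMD (solvation model based on density) continuum model of acetonitrile, at B3LYP-D3(BJ)/def2-SVP, in electronic energy. We turn to the remaining medium, where the barrier, counted from the separated molecules, moves by 0.7 kcal/mol on the way from the gas phase into a conductor-like polarizable continuum model of toluene, at B3LYP-D3(BJ)/def2-SVP, in electronic energy: the two values count as about the same. To finish, the barrier, counted from the separated molecules, rises by 1.7 kcal/mol on the way from the gas phase into the SMD (solvation model based on density) continuum model of toluene, at B3LYP-D3(BJ)/def2-SVP, in electronic energy.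

Now we ask where the step leads. The path ends with a reaction energy of -10.0 kcal/mol in electronic energy between the minima at the two ends of the path at ωB97M-V/def2-TZVP//B3LYP-D3(BJ)/def2-SVP in the gas phase. We also write a reaction energy of -5.5 kcal/mol in electronic energy between the minima at the two ends of the path at B3LYP-D3(BJ)/def2-SVP in the gas phase. The relaxed molecules give a reaction energy of -16.8 kcal/mol in electronic energy between the separate, relaxed molecules of the two sides at ωB97M-V/def2-TZVP//B3LYP-D3(BJ)/def2-SVP in the gas phase. The blind forecast of -14.0 kcal/mol for the reaction energy in electronic energy between the separate, relaxed molecules of the two sides at ωB97M-V/def2-TZVP//B3LYP-D3(BJ)/def2-SVP in the gas phase turned out 2.8 kcal/mol too high.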